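`Cc1c[n:9][c:8]([N:2]=[N+:5]=[N-:6])s1`

The bonds that have to be made and reshuffled here are N9-N6, C8-N2, N2-N5, N5-N6 and N9-C8, and you can read them all off the step as drawn: `Cc1c[n:9][c:8]([N:2]=[N+:5]=[N-:6])s1>>Cc1c[n:9]2[c:8](s1)[n:2][n:5][n:6]2`. The step drawn here, read from left to right, is an azide-tetrazole ring closure.

What are you looking at on the left? A single molecule, a thiazole ring with two substituents. The ring holds a sulfur atom, the nitrogen N9, the carbon C8 and two further carbons, one bearing a hydrogen and the other a methyl group. The methyl group stands on the ring carbon bonded to sulfur, and it takes no part in any bond that changes. C8 lies between N9 and the sulfur atom. What does C8 carry? The azide chain, three nitrogens in a row: N2 is bonded to C8, N5 in the middle has a formal plus charge, and N6 at the end has a formal minus charge. Where is the partner for that end of the chain? You find it in the same molecule: N9, the ring neighbour of C8, bears no hydrogen and no substituent. Every atom on the left is there on the right.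

So what changes? N9-N6 forms, and that is the one new bond. Write the ring bonds as localised single and double bonds, and C8-N2 gains double-bond character while N9-C8 and N2-N5 each drop to a single bond. N5-N6 stays in the chain and now lies inside a ring. The product has a new five-membered ring of four nitrogens and one carbon, fused to the thiazole ring through a shared bond. N9 now bears three ring bonds, and the formal charges of the azide chain are gone.

Counted from the reactant at its lowest located minimum: electronic energies, gas phase, geometries from B3LYP-D3(BJ)/def2-SVP throughout. This step's barrier is 23.7 kcal/mol at B3LYP-D3(BJ)/def2-SVP and 23.3 kcal/mol at B3LYP-D3(BJ)/def2-TZVP: it moves by -0.4 kcal/mol. Eight of ten of the 355 steps of its class computed alike show a move between -0.5 kcal/mol and +0.7 kcal/mol, with a median of -0.1 kcal/mol: this step lies inside that span. The class's median move, -0.1 kcal/mol, is small: what counts on a next step of this class computed alike is the allowance: the barrier at B3LYP-D3(BJ)/def2-SVP with the median added came within 0.8 kcal/mol of the barrier at B3LYP-D3(BJ)/def2-TZVP in eight of ten or more of these steps. For this step too the sum came within the allowance: 23.6 kcal/mol, 0.3 kcal/mol from its barrier at B3LYP-D3(BJ)/def2-TZVP.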